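Notes to self on the carbon shift in `N[CH2:1][CH2:8][N:2]=[O:5]`. Start from what is drawn. The reactant is a chain of two methylene carbons. C1 carries the amino group, C8 carries the nitroso group through N2, and N2 is doubly bonded to O5. In the product `[CH2:8]=[N+:2]([O-:5])[CH2:1]N`, C1 still holds its amino group but now sits on N2. C8 has become a terminal methylene end, N2 bears a formal positive charge and O5 a formal negative one. The labelled reaction is `N[CH2:1][CH2:8][N:2]=[O:5]>>N[CH2:1][N+:2]([O-:5])=[CH2:8]`.

Reading off the bond changes: C1-N2 forms and C8-C1 breaks. C8-N2 rises to a double bond, and N2-O5 drops to a single bond. The three atoms C1, C8 and N2 make up a ring of three atoms at the transition state, so C1 moves from one neighbour to the next.

What would one expect from the structures alone? The forecaster reasoned that a shift of this kind in a neutral, closed-shell molecule should be costly, since no empty orbital would be waiting on the nitrogen for the migrating carbon. It reasoned that a carbon-carbon single bond would have to be given up with only a developing carbon-nitrogen bond as compensation. The forecaster thought that the amino group next to the migrating carbon could stabilise partial positive character there, and that this should take something off the barrier. The forecaster argued that the migrating carbon would have to bridge, so that loss of the old bond and gain of the new one should go hand in hand. The forecaster judged that product and reactant should be of like stability, so that the transition state would sit midway. It expected one continuous event with no intermediate.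

Two conventions come next, ahead of any number. For the energies, the level is B3LYP-D3(BJ)/def2-SVP in the gas phase and the energies are given in electronic energy, unless something else is named; a barrier is counted from the minimum at the reactant end of the path. For the bonds, by bond order is meant the Wiberg bond order in the IAO basis, by charge the IAO charge.

Now walk the path. At the reactant end the things to look at are the two bonds to C1: 1% into the stretch of the path in which the bonds change, the electronic energy at B3LYP-D3(BJ)/def2-SVP in the gas phase stands at 5.6 kcal/mol above the minimum at the reactant end of the path; C1-N2 is 2.36 Å long (bond order 0.03), C8-C1 is 1.66 Å long (0.88).

Next question: how high is the top? The calculation gives a barrier of 42.6 kcal/mol in electronic energy above the minimum at the reactant end of the path at B3LYP-D3(BJ)/def2-SVP in the gas phase. Single points on the same geometries give a barrier of 49.6 kcal/mol in electronic energy above the minimum at the reactant end of the path at ωB97M-V/def2-TZVP//B3LYP-D3(BJ)/def2-SVP in the gas phase. On the height, the blind forecast of 42.0 kcal/mol for the barrier in electronic energy above the minimum at the reactant end of the path at B3LYP-D3(BJ)/def2-SVP in the gas phase came out 0.6 kcal/mol too low, which counts as a hit.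

Where along the stretch is that top? The calculation says that the transition state comes at 47% of the stretch of the path in which the bonds change. At that point C8-C1 is further along than C1-N2 at the transition state. On the position, the blind forecast that the transition state would be central holds: judged by how far the bond changes have come, the transition state is central.

Do the two bonds to C1 share one timetable? Look at where each passes its midpoint. For the old bond, C8-C1 reaches half of its change at 32% of the stretch of the path in which the bonds change. For the new bond, C1-N2 reaches half of its change at 61% of that stretch. On the sequence, the blind forecast that the two bonds would change together along the path does not hold: along the path C1-N2 lags behind C8-C1.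

Is there any pause on the way over? On the shape of the path, the forecast that the path would run in one stage holds: the path has a single stage.

Finally the product end, where the same two distances from C1 are again the thing to check: 100% into the stretch of the path in which the bonds change, the electronic energy at B3LYP-D3(BJ)/def2-SVP in the gas phase stands at -0.3 kcal/mol above the minimum at the reactant end of the path; C1-N2 is 1.66 Å long (bond order 0.76), C8-C1 is 2.51 Å long (0.01).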